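`CC(C)C[CH2:8][CH2:5][N+:4](C)(C)[O-:6]`

Start with the bonds you have to make and break, and read their atoms H8, O6, C8, C5 and N4 off the reaction: `CC(C)C[CH2:8][CH2:5][N+:4](C)(C)[O-:6]>>CC(C)C[CH:8]=[CH2:5].C[N:4](C)[OH:6]`. As drawn, from left to right, this step is a Cope elimination. Now go through the list of changes. H8-O6 forms. H8-C8 breaks, and C5-N4 breaks. C8-C5 rises to a double bond. That makes one bond formed and two broken, with one further bond gaining an order, all in the same step.

What is the starting molecule? It is `CC(C)C[CH2:8][CH2:5][N+:4](C)(C)[O-:6]`, a single amine oxide that is neutral overall and carries two formal charges: plus on N4, minus on O6. Nitrogen N4 has four neighbours, namely two methyl groups, the methylene carbon C5 and the oxygen O6. Oxygen O6 has N4 as its one neighbour and bears no hydrogen.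

What sits at the carbons? C5 is bonded to N4 and C8 and bears two hydrogens. C8 is a methylene carbon as well: it bears H8, a second hydrogen and an isobutyl group. The chain from O6 to C8 therefore runs through N4 and C5. Neither the isobutyl group nor the two methyl groups appear in the list of changes.

What comes out? You get two neutral molecules. One is the alkene `[CH2:5]=[CH:8]CC(C)C`, with a new double bond between C8 and C5, a terminal methylene at C5, and the isobutyl group and one hydrogen at C8. The other is the hydroxylamine `C[N:4](C)[OH:6]`, whose oxygen O6 now bears the former H8, and it has no formal charges.

Both barriers are electronic energies in the gas phase, counted from the reactant at its lowest located minimum, on geometries from B3LYP-D3(BJ)/def2-SVP. From B3LYP-D3(BJ)/def2-SVP to ωB97M-V/def2-TZVP this step's barrier goes from 18.9 kcal/mol to 28.8 kcal/mol: by +9.9 kcal/mol. Over 58 steps of the class, computed alike, that change has a median of +9.1 kcal/mol; its middle eight tenths run from +4.8 kcal/mol to +12.4 kcal/mol: this step lies inside that span. A next step of this class computed alike: its barrier at B3LYP-D3(BJ)/def2-SVP plus the class's median, give or take 4.3 kcal/mol, is what to expect at ωB97M-V/def2-TZVP: it held in eight of ten or more of these steps. Tried on this step: 28.0 kcal/mol expected, 28.8 kcal/mol found at ωB97M-V/def2-TZVP: off by 0.8 kcal/mol, inside the allowance.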